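`C=C(/[CH:3]=[C:4](/C)O)[NH:8]C`

On C4 of the open chain in `C=C(/[CH:3]=[C:4](/C)O)[NH:8]C>>C=C1[CH-:3][C@@:4](C)(O)[N@@H+:8]1C` sit a hydroxyl group and a methyl group, and on N8 sit a methyl group and one hydrogen. This step is classed by the bonds that change in it: a carbon-nitrogen bond forms and a carbon-carbon double bond becomes a single bond; the other members are steps that start from one molecule, taken from a public data set and computed anew, that share this pattern. The sorting looks at the changing bonds and at which of them share an atom, at nothing beyond in the molecule; the members hold up to 10 non-hydrogen atoms. The reactant is an uncharged chain with two carbon-carbon double bonds. One of them joins a terminal methylene group to an unlabelled carbon, which also carries N8 and C3. The other joins C3, which has one hydrogen, to C4, and the hydroxyl group on C4 makes that end an enol. N8, the unlabelled carbon, C3 and C4 form a run of four atoms, with the nitrogen at one end and the enol carbon at the other. In the step, N8-C4 forms between the two ends of that run, and C4-C3 drops to a single bond. New in the product is a four-membered ring of N8, C4, C3 and the unlabelled carbon. C4 now bears four single bonds, to the methyl group, the hydroxyl group, C3 and N8, and is a stereocentre. N8 now carries a formal positive charge, and C3 a formal negative charge. Counted from the minimum at the reactant end of the path: electronic energies, gas phase, geometries from B3LYP-D3(BJ)/def2-SVP throughout. The barrier of this step: 58.4 kcal/mol at M06-2X/def2-TZVP; 56.6 kcal/mol at ωB97M-V/def2-TZVP; the move, -1.8 kcal/mol. Eight of ten of the 96 steps of its class computed alike show a move between -2.0 kcal/mol and 0.0 kcal/mol, with a median of -1.2 kcal/mol: this step lies inside that span. For a next step computed alike expect the barrier at ωB97M-V/def2-TZVP within 1.2 kcal/mol of its barrier at M06-2X/def2-TZVP plus the class's median: in the class itself that held for eight of ten or more of the steps. If nothing is added, this step's barrier at M06-2X/def2-TZVP is 1.8 kcal/mol off the one at ωB97M-V/def2-TZVP; adding the median gives 57.2 kcal/mol and leaves 0.6 kcal/mol: within the allowance. This step is itself among the 96 steps counted.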